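Which groups sit on and next to the reacting atoms? The step as drawn is `O=[C:9]1[CH2:5][C:4](c2cc(F)cc(F)c2)=[C:1](Cl)[CH2:7][O:6]1>>O=[C:9]=[O:6].Fc1cc(F)cc([C:4](=[CH2:5])[C:1](Cl)=[CH2:7])c1`. The step drawn here, read from left to right, is a retro-hetero-Diels-Alder loss of carbon dioxide from a 3,6-dihydro-2-pyranone to a diene.

What does the reactant hold? It is a six-membered cyclic ester. Its ring runs from the carbonyl carbon C9 through C5, C4, C1 and C7 to the ring oxygen O6, which closes back onto C9. C5 and C7 are methylene carbons, each with two hydrogens and no other group. C4 and C1 share the double bond of the ring. C4 bears a phenyl ring with a fluorine at each of its two meta positions, and C1 bears a chlorine atom.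

Which bonds break? There are two. C5-C9 breaks, which parts the carbonyl carbon from its methylene neighbour. C7-O6 breaks, which parts the ring oxygen from the other methylene carbon.

Which bonds change their order? O6-C9 rises to a double bond. C5-C4 rises to a double bond, and C1-C7 rises to a double bond as well. C4-C1 drops to a single bond.

What are the products? One is carbon dioxide, made up of C9, O6 and the carbonyl oxygen. The other is the diene, a four-carbon chain of C5, C4, C1 and C7, with C5 and C7 as its methylene ends and C4 and C1 as its inner carbons.

The structures are the gas-phase ones throughout, and a solvent model is laid on them in single-point calculations; barriers are heights above the reactant at its lowest located minimum; the barriers told here are electronic energies, all at B3LYP-D3(BJ)/def2-SVP.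

This step has a barrier of 40.1 kcal/mol in the gas phase and one of 38.4 kcal/mol in a conductor-like polarizable continuum model of acetonitrile; the shift with the change of medium is -1.7 kcal/mol.

With 493 steps of this class counted, the median shift of the barrier is -2.4 kcal/mol; eight of ten lie between -4.2 kcal/mol and -0.8 kcal/mol; this step is one of the counted; it lies within that span.

When a further step of the class is taken up, take 2.4 kcal/mol off its barrier in the gas phase to estimate the one in the conductor-like model of acetonitrile; the margin that goes with the estimate is 1.8 kcal/mol, the farthest that the span runs from its median; no error of a continuum model is in that margin, only the spread of the shift; at 1.8 kcal/mol the margin is over half of the median's 2.4 kcal/mol: the rule says which way the barrier shifts rather than how far.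

For the step at hand, 40.1 kcal/mol less 2.4 kcal/mol gives 37.7 kcal/mol; the barrier computed in the conductor-like model of acetonitrile is 38.4 kcal/mol, a distance of 0.7 kcal/mol, inside the margin; had nothing been taken off, 1.7 kcal/mol would lie between the two.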